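Question: what happens to these two molecules in this step, and what does the correction to its barrier come to? Both alkene carbons of `C[C:8](C)=[C:6](C)C`, C6 and C8, carry two methyl groups each, and neither carries a hydrogen. In `[H]/[N:2]=[C:1](\C)O`, C1 carries a methyl group and a hydroxyl group, and N2 carries one hydrogen. The reaction as drawn is `C[C:8](C)=[C:6](C)C.[H]/[N:2]=[C:1](\C)O>>C[C:8]1(C)[C:6](C)(C)[NH:2][C:1]1(C)O`. A class here gathers steps in which the same bonds change; in this step a carbon-carbon bond forms, a carbon-nitrogen bond forms, a carbon-carbon double bond becomes a single bond and a carbon-nitrogen double bond becomes a single bond; its fellow members are steps that start from two molecules, from a public data set, recomputed here. Of a structure only the changing bonds, and which of them have an atom in common, decide on membership; 10 non-hydrogen atoms is the largest member's size. The alkene is tetramethylethylene, and C6-C8 is its one double bond. The other molecule is the imidic acid tautomer of acetamide, and C1-N2 is its one double bond. The labels pair the ends of these double bonds across the two molecules: C1 is paired with C8, and N2 with C6. C1-C8 forms as a new bond between the carbon bearing the hydroxyl group and one alkene carbon. N2-C6 forms as a new bond between the nitrogen and the other alkene carbon. C6-C8 drops to a single bond, and C1-N2 drops to a single bond. What is new in the product is a saturated ring of N2, C1, C8 and C6. C1 now bears nitrogen and oxygen on one carbon, beside C8 and its methyl group; C6 and C8 each bear two methyl groups and two ring atoms; N2 bears its hydrogen and two ring carbons. B3LYP-D3(BJ)/def2-SVP for energies, geometries and harmonic frequencies alike, ideal gases at 298.15 K and 1 atm each; in this class two molecules meet at the saddle point, and barriers count from the separated molecules. To the electronic barrier are added the changes in zero-point energy and thermal enthalpy and the entropy term, which is minus the temperature times the change in entropy. In electronic energy the barrier is 60.6 kcal/mol, in free energy 74.7 kcal/mol: this step's correction comes to +14.1 kcal/mol. At the saddle point the two partners travel and tumble as one body; the free motion that is lost shows in the entropy term, +14.8 kcal/mol by itself. +13.4 kcal/mol is the median correction over 82 of the class's steps, and +12.1 kcal/mol to +14.4 kcal/mol holds four in five of them; the step told here lies inside that range. Adding 13.4 kcal/mol to the electronic barrier of each of these steps gave the one in free energy to within 1.3 kcal/mol in at least four cases in five: the margin to keep. 60.6 kcal/mol plus 13.4 kcal/mol makes 74.0 kcal/mol; computed: 74.7 kcal/mol; the gap, 0.7 kcal/mol, lies inside the margin.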